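Which atoms make up the ring in which the bonds change in `CO[C:2]1=[CH:6]C[CH:5]=[CH:9]1.C1COC([CH:4]=[O:1])O1>>CO[C:2]1=[CH:9][C@@H:5]2C[C@H:6]1[C@H:4](C1OCCO1)[O:1]2`? At the saddle point the reacting atoms form a ring of six: C4, O1, C5, C9, C2 and C6. The transition state is endo.

What has to change can be read off the two sides of the drawing. Two bonds form, C6-C4 and C5-O1. C2-C9 rises to a double bond, C6-C2 and C9-C5 drop to single bonds, and C4-O1 drops to a single bond. The methoxy group stays on C2, and the five-membered ring with its two oxygens stays on C4. In the product C5 and C6 are joined by three bridges: the methylene carbon, the pair C2 and C9, and the pair C4 and O1.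

The step drawn here, read from left to right, is a hetero-Diels-Alder reaction of a diene with a heterodienophile.

Before any number, a sceptic asks where the structures come from. The saddle point and the minima on both sides were optimised at B3LYP-D3(BJ)/def2-SVP, and every other level in this account is a single point on them. Two questions stay open. How high is the barrier, and how far does that number differ from level to level? And what becomes of the reaction energy?

The setting, unless another is named: electronic energy, B3LYP-D3(BJ)/def2-SVP, the gas phase, with a barrier measured from the separated molecules.

Start with the level that found the structures. For this step the calculation arrives at a 3.1 kcal/mol barrier at B3LYP-D3(BJ)/def2-SVP in the gas phase, in electronic energy, above the separated molecules. What of the product against the reactants? Here the calculation has a -18.7 kcal/mol reaction energy at B3LYP-D3(BJ)/def2-SVP in the gas phase, in electronic energy, between the separate, relaxed molecules of the two sides.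

Can a barrier be quoted without naming its level? Take B3LYP/def2-SVP, with the same basis set, and ask again. The step now stands at a 12.5 kcal/mol barrier at B3LYP/def2-SVP//B3LYP-D3(BJ)/def2-SVP in the gas phase, in electronic energy, above the separated molecules. For the two sides the calculation yields a -9.5 kcal/mol reaction energy at B3LYP/def2-SVP//B3LYP-D3(BJ)/def2-SVP in the gas phase, in electronic energy, between the separate, relaxed molecules of the two sides. From B3LYP-D3(BJ)/def2-SVP to B3LYP/def2-SVP//B3LYP-D3(BJ)/def2-SVP the barrier, counted from the separated molecules, rises by 9.4 kcal/mol; both barriers are in electronic energy in the gas phase.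

What happens when the basis set is the thing exchanged, at B3LYP-D3(BJ)/def2-TZVP? The saddle point comes out with a 9.2 kcal/mol barrier at B3LYP-D3(BJ)/def2-TZVP//B3LYP-D3(BJ)/def2-SVP in the gas phase, in electronic energy, above the separated molecules. The product side carries a -10.0 kcal/mol reaction energy at B3LYP-D3(BJ)/def2-TZVP//B3LYP-D3(BJ)/def2-SVP in the gas phase, in electronic energy, between the separate, relaxed molecules of the two sides. From B3LYP-D3(BJ)/def2-SVP to B3LYP-D3(BJ)/def2-TZVP//B3LYP-D3(BJ)/def2-SVP the barrier, counted from the separated molecules, rises by 6.1 kcal/mol; both barriers are in electronic energy in the gas phase.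

Now another functional on that basis set: what does PBE0-D3(BJ)/def2-TZVP return? The answer for this step is a 5.8 kcal/mol barrier at PBE0-D3(BJ)/def2-TZVP//B3LYP-D3(BJ)/def2-SVP in the gas phase, in electronic energy, above the separated molecules. Beside it stands a -20.0 kcal/mol reaction energy at PBE0-D3(BJ)/def2-TZVP//B3LYP-D3(BJ)/def2-SVP in the gas phase, in electronic energy, between the separate, relaxed molecules of the two sides. From B3LYP-D3(BJ)/def2-SVP to PBE0-D3(BJ)/def2-TZVP//B3LYP-D3(BJ)/def2-SVP the barrier, counted from the separated molecules, rises by 2.7 kcal/mol; both barriers are in electronic energy in the gas phase.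

One level remains to be questioned, ωB97X-D/def2-TZVP. Its figure for the saddle point is an 11.2 kcal/mol barrier at ωB97X-D/def2-TZVP//B3LYP-D3(BJ)/def2-SVP in the gas phase, in electronic energy, above the separated molecules. For the two sides it has a -15.6 kcal/mol reaction energy at ωB97X-D/def2-TZVP//B3LYP-D3(BJ)/def2-SVP in the gas phase, in electronic energy, between the separate, relaxed molecules of the two sides. From B3LYP-D3(BJ)/def2-SVP to ωB97X-D/def2-TZVP//B3LYP-D3(BJ)/def2-SVP the barrier, counted from the separated molecules, rises by 8.1 kcal/mol; both barriers are in electronic energy in the gas phase.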